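Which groups stand at the reacting atoms of `CCC[C:4]1=[CH:11][CH2:8][C:1](C)=[CH:3][CH2:5]1>>CCC[c:4]1[cH:11][cH:8][c:1](C)[cH:3][cH:5]1.[H][H]`? C8 and C5 are ring carbons that each carry two hydrogens and no other group. The methyl group stands on C1, beside C8, and the propyl group stands on C4, beside C5.

The step drawn here, read from left to right, is a loss of dihydrogen from a cyclohexa-1,4-diene to an arene.

What is the molecule on the left? `CCC[C:4]1=[CH:11][CH2:8][C:1](C)=[CH:3][CH2:5]1` is a single six-membered carbon ring with two double bonds, C11-C4 and C3-C1. C8 and C5 are its two methylene carbons, and they stand opposite each other in the ring. Each double bond carries one alkyl group at one end and one ring hydrogen at the other.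

What stands on the right? There are two molecules. `CCC[c:4]1[cH:11][cH:8][c:1](C)[cH:3][cH:5]1` is an arene with its methyl and propyl groups on opposite ring carbons, C1 and C4, and `[H][H]` is dihydrogen.

Which bonds are new, and which are gone? H8-H5 forms, a new bond between a hydrogen from C8 and a hydrogen from C5. H8-C8 breaks, and C5-H5 breaks.

What becomes of the ring bonds? C8-C11, C8-C1, C4-C5 and C5-C3, drawn single on the left, gain double-bond character in the arene. C11-C4 and C3-C1, drawn double on the left, become arene ring bonds on the right.

The class is one in which one molecule becomes two; both reaction energies are differences between the separate, relaxed molecules of the two sides, product side less reactant side; a single level serves throughout, B3LYP-D3(BJ)/def2-SVP in the gas phase, for geometries and harmonic frequencies too; free energies are for ideal gases at 298.15 K, each species at 1 atm. This step has an electronic reaction energy of 0.1 kcal/mol; in free energy it stands at -15.1 kcal/mol: a correction of -15.2 kcal/mol. One molecule ends as two, so vibration has turned into free motion: the entropy term alone comes to -9.5 kcal/mol; beside the entropy term stands -5.7 kcal/mol of zero-point energy and thermal enthalpy. Across all classes, over 8,144 computed steps in which one molecule becomes two (none larger than 24 non-hydrogen atoms), the median of the corrections is -15.1 kcal/mol and four in five fall between -17.1 kcal/mol and -13.3 kcal/mol; without a class to go by, the estimate is the electronic reaction energy less 15.1 kcal/mol, give or take 2.0 kcal/mol. The margin is too narrow for some kinds of splitting, though, which take off about 18 kcal/mol. In this class by itself 117 steps are counted: a median correction of -13.8 kcal/mol, with four in five from -15.3 kcal/mol to -13.3 kcal/mol; this step's own correction lies inside that range. For a further step of the class: take 13.8 kcal/mol off its electronic reaction energy to obtain the one in free energy; margin 1.5 kcal/mol (how far that range reaches from its median); the two margins come from how far the corrections scatter; the error of the level itself is in neither. For this step the count of molecules alone leads to -15.0 kcal/mol, the calculation to -15.1 kcal/mol: a gap of 0.1 kcal/mol, inside the count's margin of 2.0 kcal/mol. With the class known, 0.1 kcal/mol less 13.8 kcal/mol comes to -13.7 kcal/mol, which leaves 1.4 kcal/mol to the computed -15.1 kcal/mol, inside the class's margin of 1.5 kcal/mol; of the two the rule by the count of molecules lands nearer.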